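Notes to self on the epoxidation step `CC(C)[C:10](C)=[CH2:7].C[C:3](=[O:8])[O:6][OH:9]>>CC(C)[C@@:10]1(C)[CH2:7][O:9]1.C[C:3]([OH:8])=[O:6]`. Start with what sits where. In the alkene `[CH2:7]=[C:10](C)C(C)C`, C10 carries a methyl group and an isopropyl group, while C7 is a bare methylene end. In the peracid `C[C:3](=[O:8])[O:6][OH:9]`, the carbonyl carbon C3 bears a methyl group, the doubly bonded O8 and the singly bonded O6. O6 is joined to O9, and O9 holds H9.

Now the bookkeeping from the drawn products. O9 is the oxygen that ends up in the three-membered ring of `CC(C)[C@@:10]1(C)[CH2:7][O:9]1`, so C7-O9 forms and C10-O9 forms. C7-C10 drops to a single bond. O9 must let go of its two old neighbours: O9-O6 breaks and O9-H9 breaks. H9 ends up on the former carbonyl oxygen, where H9-O8 forms. Inside the acid part the two oxygens swap roles: O6-C3 rises to a double bond, and C3-O8 drops to a single bond. The second product is `CC(=O)O`.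

The saddle point and the minima on both sides were optimised at B3LYP-D3(BJ)/def2-SVP in the gas phase; the other levels are single points on those geometries. Convention for everything below: energies are given in electronic energy at B3LYP-D3(BJ)/def2-SVP in the gas phase, unless something else is named, and a barrier is counted from the separated molecules.

Questions to keep open while reading on. How high is the barrier at the geometry's own level? What does switching to another level do to that number? What is the share of the dispersion term?

Shifts before absolute values. For the level with the other basis set, in electronic energy in the gas phase, the change from B3LYP-D3(BJ)/def2-SVP to B3LYP/6-31G(d)//B3LYP-D3(BJ)/def2-SVP raises the barrier, counted from the separated molecules, by 3.4 kcal/mol (this shift includes the effect of dropping the dispersion correction). As for the dispersion correction, at B3LYP-D3(BJ)/def2-SVP, in electronic energy, the D3(BJ) dispersion term lowers the barrier, counted from the separated molecules, by 5.2 kcal/mol.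

Now the barriers themselves, for copying into later comparisons: with the saddle point and the minima on both sides kept as optimised at B3LYP-D3(BJ)/def2-SVP, the barrier in electronic energy above the separated molecules in the gas phase comes to 9.2 kcal/mol at B3LYP-D3(BJ)/def2-SVP, 12.6 kcal/mol at B3LYP/6-31G(d) and 14.4 kcal/mol at B3LYP/def2-SVP.

Reaction energies get their own paragraph. For the geometry's own level the calculation gives a -50.2 kcal/mol reaction energy in electronic energy between the separate, relaxed molecules of the two sides at B3LYP-D3(BJ)/def2-SVP in the gas phase. The first single point yields a -48.2 kcal/mol reaction energy in electronic energy between the separate, relaxed molecules of the two sides at B3LYP/6-31G(d)//B3LYP-D3(BJ)/def2-SVP in the gas phase. The remaining single point comes out as a -50.2 kcal/mol reaction energy in electronic energy between the separate, relaxed molecules of the two sides at B3LYP/def2-SVP//B3LYP-D3(BJ)/def2-SVP in the gas phase.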